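The forecaster looked at `CO[C:2]([O:3][C@H:8](c1ccccn1)[CH:9]=[CH2:5])=[CH2:7]>>CO[C:2](=[O:3])[CH2:7][CH2:5]/[CH:9]=[CH:8]\c1ccccn1` and thought first of a ring. Read the drawing closely. O3 joins C2 to C8. C2 also carries the methoxy group and is double-bonded to the methylene end C7. C8 carries the pyridine ring and C9, and C9 is double-bonded to the methylene end C5. The drawing demands this much: C7-C5 forms, O3-C8 breaks, C2-O3 rises to a double bond, C8-C9 rises to a double bond, C7-C2 drops to a single bond and C9-C5 drops to a single bond. At the transition state the reacting atoms form a ring of six, in a boat shape.

The step drawn here, read from left to right, is a Claisen-type [3,3]-sigmatropic rearrangement of an allyl vinyl or allyl aryl ether, sulfide or amine.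

The forecaster reasoned that the methoxy group on C2 would push electrons into the neighbouring double bond and lower the barrier. The forecaster argued that the pyridine ring on C8 would delocalize the positive character building there. The forecaster concluded that O3-C8 would stretch further than C7-C5 would contract. The forecaster judged that the boat would pay a penalty against a chair, on top of an ordinary barrier for this kind of acetal. The forecaster inferred a figure for the barrier and a length for each of the two bonds. The forecaster concluded that the transition state would be central.

Is there a saddle point to speak of at all? The calculation locates a boat structure with a single imaginary frequency of 387i cm-1, and the path has a single stage. What has to be known next is the distance across each changing bond. Take the breaking bond. The path opens with O3-C8 measuring 1.44 Å at the reactant end of the path. The saddle point then shows O3-C8 measuring 1.88 Å at the transition state. The forecast of 2.05 Å for O3-C8 turned out 0.17 Å too long.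

And the forming bond? The path finishes with C7-C5 measuring 1.54 Å at the product end of the path. The optimised saddle point has C7-C5 measuring 2.73 Å at the transition state. The forecast of 2.25 Å for C7-C5 turned out 0.48 Å too short.

Cost comes next, and cost needs a convention. Unless something else is named, barriers are counted from the reactant at its lowest located minimum and given in electronic energy, in the gas phase, at ωB97M-V/def2-TZVP//B3LYP-D3(BJ)/def2-SVP. How do the two ends of the path compare? They are related by a -36.5 kcal/mol reaction energy at ωB97M-V/def2-TZVP//B3LYP-D3(BJ)/def2-SVP in the gas phase, in electronic energy, between the reactant and the product, each at its lowest located minimum. And the climb to the saddle point? The calculation gives a 28.1 kcal/mol barrier at ωB97M-V/def2-TZVP//B3LYP-D3(BJ)/def2-SVP in the gas phase, in electronic energy, above the reactant at its lowest located minimum. The blind forecast of 27.0 kcal/mol for the barrier in electronic energy above the reactant at its lowest located minimum at ωB97M-V/def2-TZVP//B3LYP-D3(BJ)/def2-SVP in the gas phase turned out 1.1 kcal/mol too low, which counts as a hit.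

How far has each bond come at that saddle point? The question needs a scheme: the bond orders are of Wiberg's kind, in the IAO basis and the charges are IAO charges, at B3LYP-D3(BJ)/def2-SVP. The two bonds in the drawn change stand at a bond order of 0.16 for C7-C5 at the transition state and a bond order of 0.46 for O3-C8. The new double bonds have a bond order of 1.28 for C2-O3 and a bond order of 1.24 for C8-C9. The old double bonds have a bond order of 1.54 for C7-C2 and a bond order of 1.69 for C9-C5.

What do those orders come to as progress? O3-C8 has made 49% of its change in bond order. C7-C5 has made 16% of its change in bond order. At the transition state, O3-C8 is further along than C7-C5, and along the path O3-C8 changes before C7-C5. The balance of the pair comes out as a synchronicity of 0.50 at the transition state. How does the motion over the barrier divide? Of the stretching of the two forming and breaking bonds in the imaginary mode, O3-C8 makes up 77%. One figure remains for the pair. The two forming and breaking bonds have made 33% of their change in bond order on average at the transition state. The blind forecast that the transition state would be central does not hold: this is an early transition state.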